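A: Read the drawing of `[H]/[N:6]=[CH:4]/[C:7]1(C)C(=C)[N:1]1[CH3:2]`. A three-membered ring holds N1, C7 and a carbon that bears an exocyclic methylene group. N1 carries the methyl carbon C2, and H2 is one of its hydrogens. C7 carries a methyl group and the imine carbon C4, which is doubly bonded to N6.

B: And the product?

A: `C=C([N:1]=[CH2:2])/[C:7](C)=[CH:4]\[NH2:6]`. The ring is open. C7-N1 breaks, C2-H2 breaks, and N6-H2 forms. C2-N1 rises to a double bond, C7-C4 rises to a double bond, and N6-C4 drops to a single bond. N6 ends as an amino group.

B: So H2, C2, N1, C7, C4 and N6 are the six atoms that make up the ring of the transition state. What would one expect from the drawing alone?

A: A forecaster who saw only the structures expected the opening of the small ring to help the reaction. The forecaster reasoned that the gain of a conjugated product should help as well. Against this it set the cost of cleaving a carbon-hydrogen bond, and from that balance it guessed its barrier.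

B: And the course of the path?

A: The forecaster expected the ring bond to lengthen while the hydrogen would still be close to its carbon. The hydrogen transfer should then come as a second phase, so it expected a path in two stages over a single transition state. For the hydrogen itself it expected a place roughly midway at the saddle, so that the loss of the old bond and the making of the new one would go together. Overall it guessed a central transition state.

B: Conventions, please, ahead of the figures.

A: For the energies, the level is B3LYP-D3(BJ)/def2-SVP in the gas phase and the energies are given in electronic energy, unless something else is named; a barrier is counted from the minimum at the reactant end of the path. For the bonds, by bond order is meant the Wiberg bond order in the IAO basis, by charge the IAO charge.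

B: Where do H2 and the ring bond stand at the start of the stretch?

A: In the calculation, at 1% of the stretch of the path in which the bonds change the electronic energy at B3LYP-D3(BJ)/def2-SVP in the gas phase is 8.2 kcal/mol above the minimum at the reactant end of the path, with N6-H2 at 2.02 Å (bond order 0.05), C2-H2 at 1.10 Å (0.90), C7-N1 at 1.64 Å (0.80).

B: Next I would look at the top of the path. Where does it lie?

A: In the calculation, the transition state comes at 58% of the stretch of the path in which the bonds change. On its position, the blind forecast that the transition state would be central holds: judged by how far the bond changes have come, the transition state is central.

B: How is H2 shared there?

A: By the calculation, C2-H2 and N6-H2 are about equally far along at the transition state. On the sequence along the path, the blind forecast that the two bonds would change together along the path is left without a verdict here.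

B: And the two phases?

A: On the course, the forecast that the path would run in two stages does not hold: the path runs in one stage.

B: How high is the top?

A: The calculation gives a barrier of 21.5 kcal/mol in electronic energy above the minimum at the reactant end of the path at B3LYP-D3(BJ)/def2-SVP in the gas phase. A second treatment on the same geometry gives a barrier of 28.4 kcal/mol in electronic energy above the minimum at the reactant end of the path at ωB97M-V/def2-TZVP//B3LYP-D3(BJ)/def2-SVP in the gas phase.

B: And the guess of the height?

A: Here the blind forecast of 33.0 kcal/mol for the barrier in electronic energy above the minimum at the reactant end of the path at B3LYP-D3(BJ)/def2-SVP in the gas phase came out 11.5 kcal/mol too high.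

B: Then look at the far end. Where are H2 and the ring bond there?

A: In the calculation, at 100% of the stretch of the path in which the bonds change the electronic energy at B3LYP-D3(BJ)/def2-SVP in the gas phase is -7.2 kcal/mol above the minimum at the reactant end of the path, with N6-H2 at 1.02 Å (bond order 0.86), C2-H2 at 1.91 Å (0.04), C7-N1 at 2.20 Å (0.07).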